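How far along its path does the saddle point lie in this step, `CN(C)C(=O)[C:5]1=[CH:4][C@H:11]2[CH:9]=[CH:8][C@@H:1]1[CH2:2][CH2:10]2>>CN(C)C(=O)[c:5]1[cH:4][cH:11][cH:9][cH:8][cH:1]1.[CH2:2]=[CH2:10]`, and where does that stand among steps of its kind?

Start with the bonds: C11-C10 breaks, C1-C2 breaks, and no bond forms between two atoms that were unbonded in the reactant. As drawn, from left to right, this step is a retro-Diels-Alder loss of an alkene from a bicyclooctadiene to an arene.

Now go through `CN(C)C(=O)[C:5]1=[CH:4][C@H:11]2[CH:9]=[CH:8][C@@H:1]1[CH2:2][CH2:10]2` atom by atom. C1 and C11 are the two bridgeheads of a bicyclic skeleton, and three bridges run between them. One bridge is C5 and C4, joined by a double bond. A second is C8 and C9, also joined by a double bond. The third is C2 and C10, two methylene carbons joined by a single bond. Each bridge has two atoms, so the skeleton holds eight ring carbons. Each bridgehead carries one hydrogen, as do C4, C8 and C9, while C5 carries none.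

C5 bears the one substituent of the molecule, a dimethylamide group, attached through its carbonyl carbon. The nitrogen of that group carries two methyl groups. C5 is bonded directly to the bridgehead C1, and the other bridgehead, C11, is reached from C5 through C4. So C1 has the carbon bearing the dimethylamide group as a neighbour, and C11 has C4, a carbon bearing hydrogen, in the matching position. The other neighbours of the bridgeheads, C8 and C9, each bear hydrogen, and the two methylene carbons bear only hydrogens.

Now follow the atoms to the products. Each bridgehead starts with three carbon neighbours and ends with two: C1 keeps C5 and C8, and C11 keeps C4 and C9. C2 and C10 each lose a carbon neighbour and keep each other. They leave as `[CH2:2]=[CH2:10]`, and C2-C10 rises to a double bond. The six carbons C1, C5, C4, C11, C9 and C8 stay in one ring, the arene `CN(C)C(=O)[c:5]1[cH:4][cH:11][cH:9][cH:8][cH:1]1`. In that ring C11-C4, C11-C9, C5-C1 and C1-C8, all drawn single in the reactant, gain double-bond character. C4-C5 and C8-C9, drawn double in the reactant, become bonds of the same arene ring. All six ring bonds of the arene are thus among the bonds that change. The dimethylamide group stays on C5 throughout.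

How far a bond has come means the share that it has made of its change in Wiberg bond order between the path's two ends; energies are electronic, at B3LYP-D3(BJ)/def2-SVP, in the gas phase, counted from the minimum at the reactant end of the path. 28.1 kcal/mol is the barrier, -5.2 kcal/mol the reaction energy. The saddle point has C11-C10 at 2.13 Å (bond order 0.46) and C1-C2 at 2.07 Å (bond order 0.49). There the two breaking bonds have come 50% of their way on the mean; in its class, 43 steps computed alike, the median is 50% and eight of ten lie between 49% and 50%: this step lies at the upper edge of that span. Of these steps the half with a reaction energy of -10.3 kcal/mol or under has its saddle points at a median of 49%, the other half at 50%: in this class the two halves do not part clearly; this step is of the less downhill half. Three classes, computed alike and ordered by their median reaction energies, each with that median and, behind it, the median of how far the bonds have come at its saddle points: 120 steps of the kind a 1,3-dipolar cycloaddition of an azomethine imine to an alkene: -37.5 kcal/mol, 31%; this step's own class, 43 steps: -10.3 kcal/mol, 50%; 42 steps of the kind a Chugaev elimination: +2.6 kcal/mol, 45%.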